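Question: for the cycloaddition `Br[C:2]([CH:4]=[CH2:8])=[CH2:5].CC/[CH:6]=[CH:9]/C=O>>CC[C@H:6]1[CH2:5][C:2](Br)=[CH:4][CH2:8][C@@H:9]1C=O`, how high is the barrier, and how far does the number depend on the level at which it is evaluated?

Answer. Two bonds have to be made: C8-C9 forms and C5-C6 forms. No bond of the drawn structures is broken outright. Within the bromodiene `Br[C:2]([CH:4]=[CH2:8])=[CH2:5]`, C8-C4 drops to a single bond and C2-C5 drops to a single bond, while C4-C2 rises to a double bond. Within the enal `CC/[CH:6]=[CH:9]/C=O`, C9-C6 drops to a single bond. C2 keeps its bromine, C6 keeps its ethyl group and C9 keeps its aldehyde group, so the product `CC[C@H:6]1[CH2:5][C:2](Br)=[CH:4][CH2:8][C@@H:9]1C=O` is a cyclohexene with these three substituents on the ring. At the saddle point the reacting atoms C2, C4, C8, C9, C6 and C5 form a ring of six atoms; the diene is s-cis and the approach is endo.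

The saddle point and the minima on both sides were optimised at B3LYP-D3(BJ)/def2-SVP in the gas phase; every other level is a single point on those structures. A convention is needed from here on: unless something else is named, an energy here is an electronic energy at B3LYP-D3(BJ)/def2-SVP in the gas phase, and a barrier is counted from the separated molecules.

How high is the climb at the level of the geometries, and what does the step release? The calculation finds a barrier of 12.4 kcal/mol in electronic energy above the separated molecules at B3LYP-D3(BJ)/def2-SVP in the gas phase. Across the whole step it yields a reaction energy of -42.7 kcal/mol in electronic energy between the separate, relaxed molecules of the two sides at B3LYP-D3(BJ)/def2-SVP in the gas phase.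

What does the other level with the same functional name give? The single points lead to a barrier of 22.0 kcal/mol in electronic energy above the separated molecules at B3LYP/6-31G(d)//B3LYP-D3(BJ)/def2-SVP in the gas phase. Put as a shift, going from B3LYP-D3(BJ)/def2-SVP to B3LYP/6-31G(d)//B3LYP-D3(BJ)/def2-SVP, in electronic energy in the gas phase, raises the barrier, counted from the separated molecules, by 9.6 kcal/mol. For the two sides of the step this evaluation has a reaction energy of -33.0 kcal/mol in electronic energy between the separate, relaxed molecules of the two sides at B3LYP/6-31G(d)//B3LYP-D3(BJ)/def2-SVP in the gas phase.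

What does the remaining level give? Here the computed result is a barrier of 10.9 kcal/mol in electronic energy above the separated molecules at PBE0-D3(BJ)/def2-SVP//B3LYP-D3(BJ)/def2-SVP in the gas phase. Beside it stands a reaction energy of -53.0 kcal/mol in electronic energy between the separate, relaxed molecules of the two sides at PBE0-D3(BJ)/def2-SVP//B3LYP-D3(BJ)/def2-SVP in the gas phase. Against the level of the geometries, going from B3LYP-D3(BJ)/def2-SVP to PBE0-D3(BJ)/def2-SVP//B3LYP-D3(BJ)/def2-SVP, in electronic energy in the gas phase, lowers the barrier, counted from the separated molecules, by 1.5 kcal/mol.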